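The bonds to be made and broken, each with its atom labels, are read from the reaction as drawn: `CO[C:6](C[CH:5](C)[CH2:9][OH:7])=[O:1]>>CO[C:6]1([OH:1])C[CH:5]1C.[O:7]=[CH2:9]`. The bonds that change in this step: a carbon-carbon bond forms, a hydrogen-oxygen bond forms, a carbon-carbon bond breaks, a hydrogen-oxygen bond breaks, a carbon-oxygen single bond becomes a double bond and a carbon-oxygen double bond becomes a single bond; the members of its class, steps that start from one molecule, drawn from two public data sets and recomputed here, share this pattern. The sorting looks at the changing bonds and at which of them share an atom, at nothing beyond in the molecule; the members hold up to 10 non-hydrogen atoms.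

Two bonds form, C5-C6 and O1-H7, and two break, C5-C9 and O7-H7. The reactant `CO[C:6](=[O:1])C[CH:5](C)[CH2:9][OH:7]` is a methyl ester with a hydroxyl group at the far end of its carbon chain. C6 is the carbonyl carbon, double-bonded to O1 and bearing the methoxy group and a methylene carbon. That methylene carbon joins C6 to C5, a methine carbon that bears a methyl group and C9. C9 is a methylene carbon bearing the hydroxyl group O7-H7. H7 passes from O7 to the carbonyl oxygen O1, and C6-O1 drops to a single bond. C9-O7 rises to a double bond, and C9 and O7 leave as formaldehyde, `[CH2:9]=[O:7]`. In the other product, `CO[C:6]1([OH:1])C[CH:5]1C`, the new C5-C6 bond closes a three-membered carbon ring, made up of C5, C6 and the methylene carbon between them. C6 now bears the methoxy group and the hydroxyl group O1-H7. At the saddle point the reacting atoms C5, C6, O1, H7, O7 and C9 form a ring of six atoms.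

On geometries from B3LYP-D3(BJ)/def2-SVP throughout: electronic energies in the gas phase, with barriers from the minimum at the reactant end of the path. The barrier of this step: 73.1 kcal/mol at B3LYP-D3(BJ)/def2-SVP; 77.5 kcal/mol at ωB97M-V/def2-TZVP; the move, +4.4 kcal/mol. Its class, 178 steps computed alike, has a median of +4.3 kcal/mol for that change, with eight of ten from +1.9 kcal/mol to +7.0 kcal/mol: this step lies inside that span. In eight of ten or more of these steps the class's median, added to the barrier at B3LYP-D3(BJ)/def2-SVP, gave the barrier at ωB97M-V/def2-TZVP to within 2.7 kcal/mol: on a next step of the class computed alike allow for that much. This step's own barriers, 73.1 kcal/mol at B3LYP-D3(BJ)/def2-SVP and 77.5 kcal/mol at ωB97M-V/def2-TZVP, differ by 4.4 kcal/mol; with the median added the sum reads 77.4 kcal/mol and misses by 0.1 kcal/mol: within the allowance. This step belongs to the 178 steps counted.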